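`O=[C:4]1[C@H:10]2[CH:11]=[CH:7][C@@:1](c3ccccc3)([O:3]1)[C:9](Cl)=[CH:2]2`

What does a bicyclic lactone carrying a phenyl ring and a chlorine become in this step, and which of its bonds break? C1, one of the two bridgehead carbons, bears the phenyl ring and O3; its neighbour C9 bears the chlorine; C10, the other bridgehead, bears one hydrogen and the carbonyl carbon C4. The reaction as drawn is `O=[C:4]1[C@H:10]2[CH:11]=[CH:7][C@@:1](c3ccccc3)([O:3]1)[C:9](Cl)=[CH:2]2>>O=[C:4]=[O:3].Cl[c:9]1[c:1](-c2ccccc2)[cH:7][cH:11][cH:10][cH:2]1`. The step drawn here, read from left to right, is a retro-Diels-Alder loss of carbon dioxide from the bicyclic adduct of a 2-pyrone and an alkyne.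

The reactant, `O=[C:4]1[O:3][C@:1]2(c3ccccc3)[CH:7]=[CH:11][C@H:10]1[CH:2]=[C:9]2Cl`, has three bridges of two atoms each between C1 and C10: the ester bridge through O3-C4, the unsubstituted alkene bridge with its double bond C11-C7, and the chlorinated alkene bridge with its double bond C2-C9. The six carbons C1, C7, C11, C10, C2 and C9 form a carbocycle. One molecule stands on the left and two on the right. The small product, `O=[C:4]=[O:3]`, is carbon dioxide, made up of C4, O3 and the carbonyl oxygen. The large product, `Cl[c:9]1[cH:2][cH:10][cH:11][cH:7][c:1]1-c1ccccc1`, is a biphenyl whose chlorine on C9 is ortho to the phenyl ring on C1.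

Two bonds break: C10-C4 and C1-O3. No new bond joins two atoms that were unbonded in the reactant. O3-C4, drawn single on the left, rises to a double bond on the right. The carbocycle of the reactant is a benzene ring in the product, and C10 is now an aromatic carbon bearing hydrogen. C1 is an aromatic carbon bearing the phenyl ring.

The geometries come from B3LYP-D3(BJ)/def2-SVP and stay the same at both levels; reaction energies are differences between the separate, relaxed molecules of the two sides; all energies are electronic energies in the gas phase. This step's reaction energy reads -48.3 kcal/mol at M06-2X/def2-TZVP and -45.4 kcal/mol at ωB97M-V/def2-TZVP; that is a shift of +2.9 kcal/mol. Within the class, over 367 counted steps, shifts run from +2.4 kcal/mol to +3.2 kcal/mol in eight cases of ten, with a median of +2.7 kcal/mol; this step, one of those counted, lies inside that span. With a further step of this class in hand, the class's rule gives that step's reaction energy at ωB97M-V/def2-TZVP as the one at M06-2X/def2-TZVP plus 2.7 kcal/mol; 0.5 kcal/mol is the margin, as far as that span reaches from the median; such a margin covers the move from one level to the other and says nothing of the error left at the second. Applied to this step, the rule turns -48.3 kcal/mol into -45.6 kcal/mol (plus 2.7 kcal/mol); the calculation at ωB97M-V/def2-TZVP has -45.4 kcal/mol; the difference, 0.2 kcal/mol, is inside the margin.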